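`C[C:7](c1ccccc1Cl)=[CH2:9].C[C:10](=[O:5])[O:3][OH:8]`

On the alkene, C7 carries a methyl group and a phenyl ring with chlorine at its ortho position, while C9 is a methylene end. In the peracid, O8 carries H8 and is bonded to O3. O3 sits on the carbonyl carbon C10, which also bears O5 and a methyl group. The step as drawn is `C[C:7](c1ccccc1Cl)=[CH2:9].C[C:10](=[O:5])[O:3][OH:8]>>C[C@:7]1(c2ccccc2Cl)[CH2:9][O:8]1.C[C:10]([OH:5])=[O:3]`. As drawn, from left to right, this step is an epoxidation of an alkene by a peracid (the Prilezhaev reaction). C9-O8 and C7-O8 form, H8-O5 forms, and O8-H8 and O8-O3 break. C9-C7 drops to a single bond, O3-C10 rises to a double bond and C10-O5 drops to a single bond.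

The forecaster reasoned that the methyl group and the aryl ring should raise the energy of the alkene pi orbital. That should make the alkene a better nucleophile toward the electrophilic oxygen. The forecaster reasoned that the ortho chlorine would withdraw electrons and twist the ring out of conjugation, which should limit the help from the ring. It expected a barrier somewhat below that of an unsubstituted alkene. The forecaster reasoned that a weak oxygen-oxygen bond and a carbon-carbon pi bond would be traded for two carbon-oxygen bonds and the carbonyl and hydroxyl arrangement of the acid. It expected the three-membered ring to take back part of that gain, and it expected the net change to remain downhill. It thought the aryl-bearing carbon would make the epoxide marginally less stabilised than a simple case.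

For the numbers that follow, unless something else is named, an energy here is an electronic energy at ωB97M-V/def2-TZVP on geometries from B3LYP-D3(BJ)/def2-SVP in the gas phase and a barrier is counted from the separated molecules. The saddle point comes with a barrier of 22.9 kcal/mol at ωB97M-V/def2-TZVP//B3LYP-D3(BJ)/def2-SVP in the gas phase, in electronic energy, above the separated molecules in the calculation. For that height, the blind forecast of 14.5 kcal/mol for the barrier in electronic energy above the separated molecules at ωB97M-V/def2-TZVP//B3LYP-D3(BJ)/def2-SVP in the gas phase turned out 8.4 kcal/mol too low.

The two partners also form a complex, a second starting point for the count. From that minimum the calculation gives a barrier of 28.1 kcal/mol at ωB97M-V/def2-TZVP//B3LYP-D3(BJ)/def2-SVP in the gas phase, in electronic energy, above the complex of the two partners. The two zeros can also be compared on the level of the geometries. Counted from the complex of the two partners the barrier in electronic energy at B3LYP-D3(BJ)/def2-SVP in the gas phase is 8.3 kcal/mol higher than counted from the separated molecules. One caution: in a basis of this size each partner borrows the other's basis functions once the two are close, which lowers the complex and the transition state by a few kcal/mol against the separated molecules (basis-set superposition).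

The structures can then be held fixed while the method changes. One set of structures, the saddle point and the minima on both sides as optimised at B3LYP-D3(BJ)/def2-SVP, gives a barrier in electronic energy above the separated molecules in the gas phase of 11.1 kcal/mol at B3LYP-D3(BJ)/def2-SVP, 14.8 kcal/mol at B3LYP/6-31G(d), 12.9 kcal/mol at B3LYP-D3(BJ)/def2-TZVP, 21.5 kcal/mol at ωB97X-D/def2-SVP and 22.9 kcal/mol at ωB97M-V/def2-TZVP. Taken one at a time, going from B3LYP-D3(BJ)/def2-SVP to B3LYP/6-31G(d)//B3LYP-D3(BJ)/def2-SVP, in electronic energy in the gas phase, raises the barrier, counted from the separated molecules, by 3.7 kcal/mol. In a second comparison, going from B3LYP-D3(BJ)/def2-SVP to B3LYP-D3(BJ)/def2-TZVP//B3LYP-D3(BJ)/def2-SVP, in electronic energy in the gas phase, raises the barrier, counted from the separated molecules, by 1.8 kcal/mol. In a third, going from B3LYP-D3(BJ)/def2-SVP to ωB97X-D/def2-SVP//B3LYP-D3(BJ)/def2-SVP, in electronic energy in the gas phase, raises the barrier, counted from the separated molecules, by 10.4 kcal/mol.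

The path ends in the epoxide `C[C@]1(c2ccccc2Cl)CO1` and the acid `CC(=O)O`. The step has a -55.9 kcal/mol reaction energy at ωB97M-V/def2-TZVP//B3LYP-D3(BJ)/def2-SVP in the gas phase, in electronic energy, between the minima at the two ends of the path. It also has a -55.2 kcal/mol reaction energy at B3LYP-D3(BJ)/def2-SVP in the gas phase, in electronic energy, between the minima at the two ends of the path. The relaxed species show a -51.8 kcal/mol reaction energy at ωB97M-V/def2-TZVP//B3LYP-D3(BJ)/def2-SVP in the gas phase, in electronic energy, between the separate, relaxed molecules of the two sides. The blind forecast of -53.0 kcal/mol for the reaction energy in electronic energy between the separate, relaxed molecules of the two sides at ωB97M-V/def2-TZVP//B3LYP-D3(BJ)/def2-SVP in the gas phase turned out 1.2 kcal/mol too low, which counts as a hit.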